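`CC(=O)Oc1ccc([C:5]#[N+:8][S-:3])cc1.Cl[C:2]#[CH:9]`

Every member of this series starts from the same chain of reacting atoms: C5 bears a benzene ring, N8 stands between C5 and S3, and S3 is the terminal atom, drawn with a formal negative charge against the formal positive charge on N8. The partner is chloroacetylene, `[CH:9]#[C:2]Cl`, in which C2 bears the chlorine and C9 bears the hydrogen. The acetoxy member shows the whole change: `CC(=O)Oc1ccc([C:5]#[N+:8][S-:3])cc1.Cl[C:2]#[CH:9]>>CC(=O)Oc1ccc(-[c:5]2[n:8][s:3][c:2](Cl)[cH:9]2)cc1`. Two bonds form, C5-C9 and S3-C2, and they join the two molecules at both ends. C5-N8 and C9-C2, both drawn as triple bonds in the reactants, stand inside the new ring in the product. In the product of every member, a five-membered ring holds sulfur and nitrogen side by side, with chlorine on the carbon next to sulfur and the benzene ring on the carbon next to nitrogen.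

What differs is one group on the benzene ring, para to the ring carbon attached to C5. The acetoxy member, `CC(=O)Oc1ccc(C#[N+][S-])cc1`, attaches this group through an oxygen atom that carries an acyl carbon. The other three attach it through carbon. In the propanoyl member, `CCC(=O)c1ccc(C#[N+][S-])cc1`, that carbon is a carbonyl carbon, double-bonded to oxygen. In the cyclopropyl member, `[S-][N+]#Cc1ccc(C2CC2)cc1`, and the methoxymethyl member, `COCc1ccc(C#[N+][S-])cc1`, it is a saturated carbon: a member of a three-membered ring in the one case, and a methylene carbon bearing the methoxy oxygen in the other.

The forecaster reasoned that the nitrile sulfide would be the electron-rich partner in the addition. A para group pushing density into the benzene ring should then narrow the orbital gap and ease the addition. A group pulling density out should stabilize the dipole and raise the barrier. The forecaster judged the cyclopropyl group a mild donor, and it reasoned that this group would give the lowest barrier. The methoxymethyl group was thought to be close to neutral behind its saturated carbon, and it should come next. The forecaster argued that the acetoxy group would be mildly withdrawing on balance, and that it would stand third. The propanoyl carbonyl should withdraw density most strongly, and that member should have the highest barrier.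

The barriers come next. Energies are given in electronic energy at ωB97M-V/def2-TZVP//B3LYP-D3(BJ)/def2-SVP in the gas phase, unless something else is named, and a barrier is counted from the separated molecules. The blind forecast that the barriers would rise in the order the cyclopropyl member, the methoxymethyl member, the acetoxy member and the propanoyl member stays open: the calculation does not settle it: in rising order of the barrier in electronic energy above the separated molecules at ωB97M-V/def2-TZVP//B3LYP-D3(BJ)/def2-SVP in the gas phase: the acetoxy member, 12.3 kcal/mol, and the methoxymethyl member, 12.3 kcal/mol, and the propanoyl member, 12.3 kcal/mol, and the cyclopropyl member, 12.4 kcal/mol, about the same. The spread amounts to a range of 0.1 kcal/mol between the lowest and the highest value of the barrier in electronic energy above the separated molecules at ωB97M-V/def2-TZVP//B3LYP-D3(BJ)/def2-SVP in the gas phase in the series.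

The next quantity to ask about is the energy of the whole ring closure. The calculation assigns a reaction energy for the acetoxy member of -90.6 kcal/mol in electronic energy between the separate, relaxed molecules of the two sides at ωB97M-V/def2-TZVP//B3LYP-D3(BJ)/def2-SVP in the gas phase. Next stands a reaction energy for the cyclopropyl member of -89.8 kcal/mol in electronic energy between the separate, relaxed molecules of the two sides at ωB97M-V/def2-TZVP//B3LYP-D3(BJ)/def2-SVP in the gas phase. Then comes a reaction energy for the methoxymethyl member of -90.3 kcal/mol in electronic energy between the separate, relaxed molecules of the two sides at ωB97M-V/def2-TZVP//B3LYP-D3(BJ)/def2-SVP in the gas phase. Beside these stands a reaction energy for the propanoyl member of -91.5 kcal/mol in electronic energy between the separate, relaxed molecules of the two sides at ωB97M-V/def2-TZVP//B3LYP-D3(BJ)/def2-SVP in the gas phase.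

A further quantity is the geometry of the saddle point, where C5-C9 and S3-C2 are the two new bonds in the making. For the analysis of bonds and atoms, bond orders are Wiberg bond orders in the IAO basis and charges are IAO charges, at B3LYP-D3(BJ)/def2-SVP. The optimised structures show lengths of 2.32 Å for C5-C9 and 2.76 Å for S3-C2 at the transition state of the acetoxy member and lengths of 2.32 Å for C5-C9 and 2.75 Å for S3-C2 at the transition state of the cyclopropyl member. Their counterparts are lengths of 2.32 Å for C5-C9 and 2.75 Å for S3-C2 at the transition state of the methoxymethyl member and lengths of 2.31 Å for C5-C9 and 2.78 Å for S3-C2 at the transition state of the propanoyl member. How far has each new bond come relative to its partner? At the transition state of the acetoxy member, C5-C9 and S3-C2 are about equally far along, and S3-C2 and C5-C9 are about equally far along at the transition state of the cyclopropyl member. C5-C9 and S3-C2 are about equally far along at the transition state of the methoxymethyl member, and C5-C9 and S3-C2 are about equally far along at the transition state of the propanoyl member. As for the place of the saddle point along the path, the transition state is early in all four members.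

The remaining quantity is the charge on the terminal sulfur atom. The calculation places 0.04 e on S3 at the transition state of the acetoxy member and 0.04 e on S3 at the transition state of the cyclopropyl member. The values for the other two structures are 0.04 e on S3 at the transition state of the methoxymethyl member and 0.06 e on S3 at the transition state of the propanoyl member.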